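Before any number, what does the drawing itself allow us to say? The step as drawn is `C[S@@:9]([CH2:7][C:3](C1CCCC1)=[CH2:4])=[O:8]>>C[S:9][O:8][CH2:4][C:3](C1CCCC1)=[CH2:7]`. On the left, sulfur S9 carries a methyl group and the oxygen O8, and a methylene, C7, ties it to C3. C3 in turn bears a cyclopentane ring and a double bond to the methylene end C4. On the right, O8 sits between S9 and C4, S9 keeps its methyl group, and C7 is now the methylene end on C3.

Which bonds have to change? C4-O8 forms and C7-S9 breaks. C3-C7 rises to a double bond, C4-C3 drops to a single bond, and S9-O8 drops to a single bond. The step drawn here, read from left to right, is a [2,3]-sigmatropic rearrangement of an allylic sulfoxide or selenoxide (the Mislow-Evans type).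

What structures does the calculation rest on? The saddle point and the minima on both sides were optimised at B3LYP-D3(BJ)/def2-SVP, and every other level is a single point on those geometries. At the saddle point the reacting atoms form a ring of five atoms.

Two questions stay open. How far does the barrier differ from level to level? And what becomes of the reaction energy? Every figure needs its terms stated: energies are given in electronic energy at B3LYP-D3(BJ)/def2-SVP in the gas phase and a barrier is counted from the reactant at its lowest located minimum, unless something else is named.

Does the choice of level touch the barrier at all? In electronic energy in the gas phase, the change from B3LYP-D3(BJ)/def2-SVP to M06-2X/6-31G(d)//B3LYP-D3(BJ)/def2-SVP raises the barrier, counted from the reactant at its lowest located minimum, by 8.1 kcal/mol. Keep that name and exchange the basis set: in electronic energy in the gas phase, the change from B3LYP-D3(BJ)/def2-SVP to M06-2X/def2-TZVP//B3LYP-D3(BJ)/def2-SVP raises the barrier, counted from the reactant at its lowest located minimum, by 13.7 kcal/mol. Turn to a second name, present here with one basis set, and in electronic energy in the gas phase, the change from B3LYP-D3(BJ)/def2-SVP to ωB97M-V/def2-TZVP//B3LYP-D3(BJ)/def2-SVP raises the barrier, counted from the reactant at its lowest located minimum, by 14.3 kcal/mol. A third name comes with a pair of basis sets, and for the first of them in electronic energy in the gas phase, the change from B3LYP-D3(BJ)/def2-SVP to ωB97X-D/6-311+G(d,p)//B3LYP-D3(BJ)/def2-SVP raises the barrier, counted from the reactant at its lowest located minimum, by 10.4 kcal/mol. For the second of the pair, in electronic energy in the gas phase, the change from B3LYP-D3(BJ)/def2-SVP to ωB97X-D/def2-TZVP//B3LYP-D3(BJ)/def2-SVP raises the barrier, counted from the reactant at its lowest located minimum, by 15.3 kcal/mol.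

Those are differences, and a careful reader still asks for the barriers themselves. Level after level on the same structures (the saddle point and the minima on both sides, from B3LYP-D3(BJ)/def2-SVP), the barrier in electronic energy above the reactant at its lowest located minimum in the gas phase reads 13.8 kcal/mol at B3LYP-D3(BJ)/def2-SVP, 21.9 kcal/mol at M06-2X/6-31G(d), 27.5 kcal/mol at M06-2X/def2-TZVP, 28.1 kcal/mol at ωB97M-V/def2-TZVP, 24.2 kcal/mol at ωB97X-D/6-311+G(d,p) and 29.1 kcal/mol at ωB97X-D/def2-TZVP.

How does the product stand against the reactant? Each sign needs reading with care. The geometry's own level returns a -10.1 kcal/mol reaction energy in electronic energy between the reactant and the product, each at its lowest located minimum at B3LYP-D3(BJ)/def2-SVP in the gas phase. Next stands a -11.2 kcal/mol reaction energy in electronic energy between the reactant and the product, each at its lowest located minimum at M06-2X/6-31G(d)//B3LYP-D3(BJ)/def2-SVP in the gas phase. Then comes a -0.8 kcal/mol reaction energy in electronic energy between the reactant and the product, each at its lowest located minimum at M06-2X/def2-TZVP//B3LYP-D3(BJ)/def2-SVP in the gas phase. The second name brings a 1.3 kcal/mol reaction energy in electronic energy between the reactant and the product, each at its lowest located minimum at ωB97M-V/def2-TZVP//B3LYP-D3(BJ)/def2-SVP in the gas phase. The third name opens with a -5.1 kcal/mol reaction energy in electronic energy between the reactant and the product, each at its lowest located minimum at ωB97X-D/6-311+G(d,p)//B3LYP-D3(BJ)/def2-SVP in the gas phase. Its partner level closes the series with a 3.2 kcal/mol reaction energy in electronic energy between the reactant and the product, each at its lowest located minimum at ωB97X-D/def2-TZVP//B3LYP-D3(BJ)/def2-SVP in the gas phase.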